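Student: How do I work out what this imine does when it splits off methanol, and how high the climb is?

Here is the problem in full. Take the reaction `C/[C:4](=[N:5]/[CH:7](C)C)[CH2:2]O>>C[C-:4]=[N+:5]=[C:7](C)C.O[CH3:2]`. How high is the barrier above the reactant, and which of C2-C4 and C7-H7 is further along at the transition state? Give the answer in the following convention. The RGD1 data set reports no path followed from this saddle point at a DFT level; it assigned the saddle point to this reaction with a trained classifier. The saddle point and the energies are the set's: electronic energies at B3LYP-D3/TZVP in the gas phase, each side as the set optimised it, each molecule on its own. Ours, at B3LYP-D3(BJ)/def2-SVP on the set's geometries, are the bond orders (Wiberg, IAO basis) and the IAO charges.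

Read the drawn structures side by side. In the reactant, C4 is the imine carbon, doubly bonded to N5, and it carries a methyl group and the hydroxymethyl carbon C2. N5 carries C7, the isopropyl carbon, which holds H7. In the products, C2 has the former H7 and is part of methanol, while C4, N5 and C7 stay in one chain with a formal negative charge on C4 and a formal positive charge on N5. So C2-C4 breaks, C7-H7 breaks, and C2-H7 forms. The reacting atoms C2, C4, N5, C7 and H7 form a ring of five atoms at the transition state.

Where do the atoms stand at the saddle point? The optimised structure has 1.45 Å for C2-H7 and 2.69 Å for C2-C4 and 1.31 Å for C7-H7 at the transition state. How much bonding remains in the two breaking bonds? In bond orders, the bond order of C7-H7 at the transition state, 0.50, is larger than that of C2-C4, 0.29. How far has each come in its own change? On these shares: C2-C4 has made 70% of its change in bond order at the transition state, and C7-H7 has made 46% of its change in bond order. Accordingly, at the transition state, C2-C4 is further along than C7-H7.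

How high is the climb? The calculation finds an 81.8 kcal/mol barrier above the reactant. What do the two products cost? The energies of the two sides yield a reaction energy that comes to 43.7 kcal/mol. For the way back there is a reverse barrier of 38.1 kcal/mol above the separate products.

Answer: a barrier of 81.8 kcal/mol above the reactant at B3LYP-D3/TZVP; C2-C4 further along than C7-H7 at the transition state.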